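Through what path does the step `Brc1c[c:11]([O:9][CH2:4][CH:1]=[CH2:5])[cH:3][cH:8][cH:2]1>>BrC1=C[C:11](=[O:9])[C@H:3]([CH2:5][CH:1]=[CH2:4])[CH:8]=[CH:2]1` run, where does its transition state lie, and how high is its barrier?

Begin with the reactant side. The ring is a benzene ring of six carbons, and it carries two substituents, a bromine and an allyloxy group, in a meta relation. O9 sits on the ring carbon C11 and carries the allyl chain. In that chain C4 is the methylene bound to O9, C1 is the middle carbon, and C5 is the terminal methylene, double-bonded to C1. C3 is the ring carbon next to C11 that bears a hydrogen. C8 and C2 continue the ring from C3 round to the carbon with the bromine. On the product side, C3 is a tetrahedral ring carbon with a hydrogen and the allyl chain, now bound through C5, and C11 is a carbonyl carbon. C4 is now the terminal methylene.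

The bonds that must change can be read off from this. C3-C5 forms and O9-C4 breaks. C11-O9 rises to a double bond, C4-C1 rises to a double bond, and C1-C5 drops to a single bond. Within the ring, C3-C11 and C3-C8 drop to a single bond, and C8-C2 rises to a double bond. The atoms C3, C11, O9, C4, C1 and C5, six of the eight labelled atoms, make up the ring of the transition state, in a boat shape; C3-C8 and C8-C2 lie outside it.

The step drawn here, read from left to right, is a Claisen-type [3,3]-sigmatropic rearrangement of an allyl vinyl or allyl aryl ether, sulfide or amine.

From the structures one would expect O9-C4 and C3-C5 to change within one transition state, and the path should then run in one stage with a single barrier. The forecaster judged that the two changes should still be out of balance. It reasoned that breaking O9-C4 would also take the aromatic stabilisation from the ring. The forecaster argued that the new bond at C3 would form slowly because C3 would have to give up its planarity and become tetrahedral. The forecaster concluded that cleavage of O9-C4 should run ahead of the making of C3-C5. The loss of stabilisation should also make the overall step endothermic, and that should push the transition state toward the product side. The forecaster therefore expected a late transition state. The forecaster assumed that a boat arrangement would cost extra through eclipsing and poorer orbital overlap.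

Now the path itself. For the energies, barriers are counted from the minimum at the reactant end of the path; unless something else is named they are given in electronic energy, in the gas phase, at B3LYP-D3(BJ)/def2-SVP. For the bonds, bond orders are Wiberg bond orders in the IAO basis. Two bonds tell the story here: C3-C5 and O9-C4. How do they stand close to the top of the energy profile? 51% into the stretch of the path in which the bonds change, the electronic energy at B3LYP-D3(BJ)/def2-SVP in the gas phase stands at 37.0 kcal/mol above the minimum at the reactant end of the path; C3-C5 is 2.32 Å long (bond order 0.30), O9-C4 is 2.16 Å long (0.29).

Where does the transition state lie? The transition state lies at 55% of the stretch of the path in which the bonds change. The climb to it comes to a barrier of 37.2 kcal/mol in electronic energy above the minimum at the reactant end of the path at B3LYP-D3(BJ)/def2-SVP in the gas phase. Beside it stands a barrier of 44.3 kcal/mol in electronic energy above the minimum at the reactant end of the path at ωB97M-V/def2-TZVP//B3LYP-D3(BJ)/def2-SVP in the gas phase. On the height of the climb, the blind forecast of 37.0 kcal/mol for the barrier in electronic energy above the minimum at the reactant end of the path at B3LYP-D3(BJ)/def2-SVP in the gas phase was 0.2 kcal/mol too low, which counts as a hit. The blind forecast that the transition state would be late does not hold: judged by how far the bond changes have come, the transition state is central.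

Do the two bonds change together or one after the other? At the saddle point itself, at the transition state, O9-C4 is further along than C3-C5. Over the whole stretch, O9-C4 is half changed at 36% of the stretch of the path in which the bonds change, and C3-C5 is half changed at 65% of that stretch. Concerning the sequence, the blind forecast that O9-C4 would change before C3-C5 along the path holds: along the path C3-C5 lags behind O9-C4. The forecast that the path would run in one stage holds: the path runs in one stage.

What remains is to look at the same two bonds once more, on the product side of the transition state. 98% into the stretch of the path in which the bonds change, the electronic energy at B3LYP-D3(BJ)/def2-SVP in the gas phase stands at 23.2 kcal/mol above the minimum at the reactant end of the path; C3-C5 is 1.69 Å long (bond order 0.86), O9-C4 is 2.55 Å long (0.03). The point at 98% of that stretch is not the path's end: its energy stands 11.9 kcal/mol above the minimum at the product end of the path. The step carries a reaction energy of 11.3 kcal/mol in electronic energy between the minima at the two ends of the path at B3LYP-D3(BJ)/def2-SVP in the gas phase.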